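On seeing `CC1(/[N:8]=[CH:5]\N)CC1O` next to `CC1([NH:8][C-:5]=[NH2+])CC1O`, the forecaster thought of a hydrogen hopping from a carbon to the nitrogen beside it. H5 sits on C5, and C5 is doubly bonded to N8, the nitrogen that hangs on the three-membered carbon ring. In the product the former H5 is on N8, and C5 is left with two nitrogen neighbours and a formal negative charge, the amino nitrogen bearing the positive one.

What has to happen is read from the drawing. C5-H5 breaks and N8-H5 forms. The three reacting atoms, C5, H5 and N8, make a ring of three at the saddle point.

How high would the barrier be? The forecaster reasoned that a hydrogen bridging two doubly bonded atoms is an orbitally awkward arrangement and should cost a great deal of energy whatever the product. It reasoned further that the product would lie above the reactant, and that this should push the barrier up again. The methyl group, the carbon ring and the hydroxyl group were thought to be too remote from H5 to do much.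

Where would the saddle point lie? The forecaster argued that the energy cost of the product should shift the transition state toward the product side. It pictured the amino group on C5 as a help to the product, and mistook this for a reason that the hydrogen would be past the midpoint at the top, though stabilising a product tends to make the transition state earlier. The bond to carbon was therefore expected to be much stretched and the bond to nitrogen to be close to made.

Now the geometry. In the optimised reactant one finds C5-H5 at 1.10 Å at the reactant end of the path, and the saddle point has C5-H5 at 1.28 Å at the transition state. On that distance, the forecast of 1.38 Å for C5-H5 was 0.10 Å too long, which counts as a hit.

The new bond comes next. The same structure shows N8-H5 at 1.26 Å, against N8-H5 at 1.01 Å at the product end of the path. The blind forecast of 1.30 Å for N8-H5 at the transition state was 0.04 Å too long, which counts as a hit.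

How high is the climb? A convention is needed: unless something else is named, an energy here is an electronic energy at ωB97M-V/def2-TZVP on geometries from B3LYP-D3(BJ)/def2-SVP in the gas phase, and a barrier is counted from the minimum at the reactant end of the path. The calculation finds a barrier of 70.8 kcal/mol in electronic energy above the minimum at the reactant end of the path at ωB97M-V/def2-TZVP//B3LYP-D3(BJ)/def2-SVP in the gas phase. For the height, the blind forecast of 68.0 kcal/mol for the barrier in electronic energy above the minimum at the reactant end of the path at ωB97M-V/def2-TZVP//B3LYP-D3(BJ)/def2-SVP in the gas phase was 2.8 kcal/mol too low.

How far have the bonds come at the top? One definition: by bond order is meant the Wiberg bond order in the IAO basis, by charge the IAO charge, at B3LYP-D3(BJ)/def2-SVP. By this count, C5-H5 has made 50% of its change in bond order at the transition state, and N8-H5 has made 44% of its change in bond order. Over both, the two forming and breaking bonds have made 47% of their change in bond order on average. As to the place of the saddle point on the path, the blind forecast that the transition state would be late does not hold: the transition state is central.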